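Start with the groups at the reacting atoms in `CC[CH:6]=[N+:8]=[N-:4].C[CH:2]=[S:9]>>CC[C@H:6]1[N:8]=[N:4][C@H:2](C)[S:9]1`. C6 of the diazo compound carries an ethyl group and one hydrogen, and C2 of the sulfur partner carries a methyl group and one hydrogen. Those two alkyl groups and two hydrogens are all that the reacting carbons bear beyond the atoms that take part. Neither starting molecule holds a ring, a halogen, an oxygen or a carbonyl group. On the ethyl group, a methylene carbon stands next to C6, and a terminal methyl group sits beyond it. The methyl group on C2 is attached directly.

Next come the atoms that do the work. C6 is doubly bonded to N8, and N8 is doubly bonded to the end nitrogen, N4. As drawn, N8 bears a formal positive charge and N4 a formal negative charge. C2 is doubly bonded to S9, and S9 is the end atom of its molecule, with nothing else attached.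

The step drawn here, read from left to right, is a 1,3-dipolar cycloaddition of a diazo compound to a thiocarbonyl group.

Now go through the bonds as a chemist would with a pencil. The diazo compound reacts through its two ends, C6 and N4, and the sulfur partner through its two ends, S9 and C2. Two new bonds form. C6-S9 forms between the diazo carbon and sulfur, and N4-C2 forms between the end nitrogen and the thiocarbonyl carbon. C6-N8 drops to a single bond, and S9-C2 drops to a single bond. Between N8 and N4, a double bond is drawn on both sides of the arrow. Nothing leaves in this step: both nitrogens stay in the product, and the product holds every atom of both starting molecules. The formal charges are gone from the drawn product.

Walk round the product: C6, N8, N4, C2, S9 and back to C6. That is a five-membered ring with two adjacent nitrogens, one sulfur and two carbons. C6 now holds the ethyl group, a hydrogen, N8 and S9. C2 holds the methyl group, a hydrogen, N4 and S9. Each of these two ring carbons is drawn with a defined configuration.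

At the saddle point, the reacting atoms form a ring of five atoms. How far have C6-S9 and N4-C2 come at that point?

A bond's progress is the share made of its change in Wiberg bond order from end to end of the path; the energies, electronic, in the gas phase, at B3LYP-D3(BJ)/def2-SVP, count from the complex of the two partners. 4.0 kcal/mol is the barrier, -28.2 kcal/mol the reaction energy. The saddle point in numbers: C6-S9 2.51 Å (bond order 0.30) and N4-C2 2.27 Å (bond order 0.30). 27%: so far, on the mean, the two forming bonds have come at the saddle point; over 49 steps of the class, computed alike, the median is 31%, and the middle eight tenths run from 27% to 37%: this step lies at the lower edge of that span, within a point of its end. Up to a reaction energy of -23.1 kcal/mol, their median, these steps make up the more downhill half, with saddle points at a median of 28%; the other half at 36%: in this class the bonds have come less far at the saddle points of the more downhill steps; this step is of the more downhill half. Taken class by class, 154 classes computed alike: the classes' saddle points lie at a median of 26% in the third with the most downhill median reaction energies (-108.0 kcal/mol to -35.0 kcal/mol), 39% in the middle third, 51% in the third at the uphill end (-10.0 kcal/mol to +38.3 kcal/mol); this step's class, at -23.1 kcal/mol, belongs to the middle third; for related steps textbooks know this direction, the more downhill the earlier the saddle point, as the Hammond postulate. On a next step of this step's class allow for 6 points to either side of the class's median: eight of ten or more of its steps lie within that; less far the more downhill that next step is. For steps of this kind the more reliable ωB97M-V/def2-TZVP puts the reaction energy about 8 kcal/mol lower than B3LYP-D3(BJ)/def2-SVP does, which would make it about -36 kcal/mol for this step. At ωB97M-V/def2-TZVP the median reaction energy for this step's class would be about -31 kcal/mol in place of -23.1 kcal/mol.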